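The forecaster could see the drawn structures and the bonds that change, but it could see no number from the calculation. The reaction as drawn is `COC[CH2:2][CH2:7][S@@+:9](C)[CH2-:6]>>C[S:9][CH3:6].COC[CH:2]=[CH2:7]`. The step drawn here, read from left to right, is an alpha',beta elimination of a free sulfonium ylide over five centres, the ylide carbon taking the beta hydrogen, giving an alkene and a sulfide.

Start with the left side. S9 carries a positive formal charge and C6 a negative one, and S9 also holds a methyl group and C7. C7 is joined to C2, and C2 holds H2 and the methoxymethyl group. In the drawing, H2-C6 forms, H2-C2 breaks, C7-S9 breaks and C2-C7 rises to a double bond.

The forecaster reasoned that the ylide carbon C6 was a very strong base and that the proton's move would be relatively easy. It reasoned that the sulfonium was a good leaving group, and it thought that the arrangement of atoms around H2 would be comfortable. It expected a barrier lower than with a base from outside the molecule. The forecaster argued that the barrier should still count for something, since a strong bond to a saturated carbon had to break with no solvent to help the charge reorganise. The forecaster expected the loosening of C7-S9 to be the harder part of the motion, and it expected that bond to stretch until the growing double bond could make up for it. The forecaster pictured H2 roughly midway between C2 and C6, with H2-C6 still elongated. The forecaster concluded that the transition state would sit centrally between reactant and products, with bond breaking and bond forming both partly developed.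

Now to the calculation, and to the bond that sulfur must let go. In the calculation the path opens with C7-S9 at 1.96 Å at the reactant end of the path and reaches C7-S9 at 2.34 Å at the transition state. The forecast of 2.35 Å for C7-S9 was 0.01 Å too long, which counts as a hit.

Next is the bond to the ylide carbon: the computed path closes with H2-C6 at 1.10 Å at the product end of the path and passes through H2-C6 at 1.66 Å at the transition state. The forecast of 1.45 Å for H2-C6 was 0.21 Å too short.

The hydrogen's old partner comes next, with H2-C2 at 1.11 Å at the reactant end of the path and then H2-C2 at 1.24 Å at the transition state. H2-C6 at the transition state, 1.66 Å, is longer than H2-C2, 1.24 Å. Around C2-C7, the optimised structure shows an angle H2-C2-C7-S9 of -6° at the transition state.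

Lengths alone give only part of the story of these bonds. By bond order is meant the Wiberg bond order in the IAO basis, by charge the IAO charge, at B3LYP-D3(BJ)/def2-SVP. The computed structure has a bond order of 0.30 for H2-C6 at the transition state, a bond order of 0.64 for H2-C2 and a bond order of 0.44 for C7-S9. Alongside them stands a bond order of 1.25 for C2-C7. Sulfur carries 0.70 e on S9 at the reactant end of the path and then 0.47 e on S9 at the transition state. The ylide carbon has -0.79 e on C6 at the reactant end of the path and then -0.63 e on C6 at the transition state.

How far has each bond come? H2-C6 has made 29% of its change in bond order, and H2-C2 has made 30% of its change in bond order. C7-S9 has made 39% of its change in bond order. At the transition state, H2-C2 and H2-C6 are about equally far along. Along the path H2-C2 and H2-C6 change together, and along the path H2-C6 and C7-S9 change together. The path has a single stage. The step comes with a synchronicity of 0.90 at the transition state. The three forming and breaking bonds have made 33% of their change in bond order on average at the transition state. The blind forecast that the transition state would be central does not hold: the transition state is early.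

That leaves the energies. What follows is electronic energy at PBE0-D3(BJ)/def2-TZVP on geometries from B3LYP-D3(BJ)/def2-SVP in the gas phase wherever nothing else is named, with each barrier counted from the reactant at its lowest located minimum. Over the whole step the calculation has a reaction energy of -24.1 kcal/mol in electronic energy between the separate, relaxed molecules of the two sides at PBE0-D3(BJ)/def2-TZVP//B3LYP-D3(BJ)/def2-SVP in the gas phase. A chemist choosing a solvent will ask about a polar one. Going from the gas phase to the SMD (solvation model based on density) continuum model of acetonitrile at B3LYP-D3(BJ)/def2-SVP, in electronic energy, raises the barrier, counted from the reactant at its lowest located minimum, by 2.6 kcal/mol. The same question goes to a nonpolar one. Going from the gas phase to a conductor-like polarizable continuum model of toluene at B3LYP-D3(BJ)/def2-SVP, in electronic energy, raises the barrier, counted from the reactant at its lowest located minimum, by 1.2 kcal/mol.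

Last comes the barrier itself. Keeping the structures of the saddle point and of the minima on both sides as B3LYP-D3(BJ)/def2-SVP gave them, the barrier in electronic energy above the reactant at its lowest located minimum in the gas phase is 8.0 kcal/mol at B3LYP-D3(BJ)/def2-SVP, 8.9 kcal/mol at B3LYP-D3(BJ)/6-31G(d), 11.9 kcal/mol at M06-2X/6-311+G(d,p), 8.9 kcal/mol at PBE0-D3(BJ)/def2-SVP and 12.5 kcal/mol at PBE0-D3(BJ)/def2-TZVP. The blind forecast of 20.0 kcal/mol for the barrier in electronic energy above the reactant at its lowest located minimum at PBE0-D3(BJ)/def2-TZVP//B3LYP-D3(BJ)/def2-SVP in the gas phase was 7.5 kcal/mol too high.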